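`[CH:4]#[N+:1][S-:7].CC(C)OC(=O)[CH:8]=[CH2:2]`

Notes on this step, for later use. The bonds to make are C4-C2 and S7-C8. C4-N1 is drawn triple on the left and double on the right, and C2-C8 drops to a single bond.

The reaction as drawn, with labels on the reacting atoms: `[CH:4]#[N+:1][S-:7].CC(C)OC(=O)[CH:8]=[CH2:2]>>CC(C)OC(=O)[C@H:8]1[S:7][N:1]=[CH:4][CH2:2]1`.

As drawn, from left to right, this step is a 1,3-dipolar cycloaddition of a nitrile sulfide to an alkene.

Reading the left side carefully. The nitrile sulfide `[CH:4]#[N+:1][S-:7]` is a chain of three heavy atoms: C4 carries one hydrogen and is triple-bonded to N1, N1 carries the formal plus charge, and S7 carries the formal minus charge. The alkene `CC(C)OC(=O)[CH:8]=[CH2:2]` has a methylene end, C2, double-bonded to C8, and C8 bears one hydrogen and the ester group, whose single-bonded oxygen carries an isopropyl group. The open ends of the nitrile sulfide are C4 and S7; those of the alkene are C2 and C8. As drawn, C4 pairs with C2 and S7 pairs with C8.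

Now the right side. The product as drawn is a ring of five atoms. Walking round it: S7, N1, C4, C2, C8, and back to S7. N1 is double-bonded to C4 and singly bonded to S7, and the ester group stays on C8. C4 and C8 each keep their hydrogen, and C2 keeps its two hydrogens, now as a ring methylene. The drawn product carries no formal charges.

Conventions for everything below: barriers are counted from the complex of the two partners; unless something else is named they are given in electronic energy, in the gas phase, at B3LYP-D3(BJ)/def2-SVP. By bond order is meant the Wiberg bond order in the IAO basis, by charge the IAO charge.

Where does the transition state lie? The transition state comes at 29% of the stretch of the path in which the bonds change. Judged by how far the bond changes have come, the transition state is early. The transition state is s-cis: the oxygen of the non-reacting carbonyl group on C8 stands on the same side of its bond to C8 as the double bond C2-C8.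

How high does the transition state stand? The calculation gives a barrier of 10.8 kcal/mol in electronic energy above the complex of the two partners at B3LYP-D3(BJ)/def2-SVP in the gas phase. Right beside it stands a barrier of 13.2 kcal/mol in electronic energy above the complex of the two partners at ωB97M-V/def2-TZVP//B3LYP-D3(BJ)/def2-SVP in the gas phase. The path runs in one stage.

The atoms to watch now are C4 and C2, and S7 and C8. 48% into the stretch of the path in which the bonds change, the electronic energy at B3LYP-D3(BJ)/def2-SVP in the gas phase stands at 4.5 kcal/mol above the complex of the two partners; C4-C2 is 1.89 Å long (bond order 0.64), S7-C8 is 2.74 Å long (0.41).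

Stay with the same pairs of atoms, C4 with C2 and S7 with C8. 100% into that stretch the energy stands at -30.6 kcal/mol; C4-C2 is 1.52 Å long (bond order 0.99), S7-C8 is 2.08 Å long (0.84).

At 100% of that stretch the path is not yet at its end: the energy there lies 5.5 kcal/mol above the minimum at the product end of the path. The step has a reaction energy in electronic energy between the minima at the two ends of the path at B3LYP-D3(BJ)/def2-SVP in the gas phase that comes to -36.1 kcal/mol. For steps of this kind the more reliable ωB97M-V/def2-TZVP puts the reaction energy about 10 kcal/mol lower than B3LYP-D3(BJ)/def2-SVP does, which would make it about -46 kcal/mol for this step.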